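The forecaster saw the structures, the bonds that change, the level and the medium; it saw no number of the calculation. The reaction as drawn is `[CH:2]#[N+:8][NH-:7].COc1ccccc1C[C:3]#[CH:5]>>COc1ccccc1C[c:3]1[cH:2][n:8][nH:7][cH:5]1`. As drawn, from left to right, this step is a 1,3-dipolar cycloaddition of a nitrile imine to an alkyne. Partner A is `[CH:2]#[N+:8][NH-:7]`, which bears C2, N7 and N8, and partner B is `[CH:5]#[C:3]Cc1ccccc1OC`, which bears C3 and C5.

In partner A, C2 is joined to N8 by a triple bond and N8 is joined to N7, with a formal positive charge on N8 and a formal negative charge on N7. C2 and N7 each carry one hydrogen. Partner B ends in a triple bond between C3 and C5. C5 carries a hydrogen, and C3 carries a methylene group linked to a benzene ring, with a methoxy group on the ring atom next to that link. Two bonds form, C2-C3 and N7-C5, and the product `COc1ccccc1C[c:3]1[cH:2][n:8][nH:7][cH:5]1` carries a five-membered ring with two adjacent nitrogens. In that ring the methylene group stays on C3.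

The forecaster reasoned that partner A would be a very reactive dipole with hydrogen on both termini. It expected the methylene group to insulate the methoxyphenyl ring from the triple bond. The forecaster judged that the benzyl group on C3 would stand close to the forming C2-C3 bond. The forecaster concluded that this should put the barrier somewhat above the lowest possible for this dipole. The forecaster reasoned that a strongly exothermic step with a reactive dipole should have an early transition state with both new bonds long. The forecaster expected C2 to carry the larger orbital coefficient, and it reasoned that C2-C3 should be the shorter forming bond while N7-C5 should be the longer one.

For all that follows, the level is PBE0-D3(BJ)/def2-TZVP//B3LYP-D3(BJ)/def2-SVP in the gas phase, the energies are given in electronic energy and a barrier is counted from the complex of the two partners, unless something else is named. The optimised saddle point has a single imaginary frequency of 421i cm-1, and the path has a single stage. At this saddle point the five reacting atoms form a ring.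

The new carbon-carbon contact comes out with C2-C3 at 2.31 Å at the transition state; the forecast of 2.25 Å for C2-C3 turned out 0.06 Å too short, which counts as a hit. On the nitrogen side of the ring the structure has N7-C5 at 2.40 Å; the forecast of 2.45 Å for N7-C5 turned out 0.05 Å too long, which counts as a hit. For scale, the path ends with C2-C3 at 1.42 Å at the product end of the path and N7-C5 at 1.36 Å. The motion across the barrier is shared out as well: C2-C3 makes up 66% of the stretching of the two forming bonds in the imaginary mode, and N7-C5 makes up 34% of the stretching of the two forming bonds in the imaginary mode.

Lengths alone leave open how far the electrons have moved, and by bond order is meant the Wiberg bond order in the IAO basis, by charge the IAO charge, at B3LYP-D3(BJ)/def2-SVP. The two new contacts carry a bond order of 0.24 for C2-C3 at the transition state and a bond order of 0.22 for N7-C5. The bonds inside the partners come in with a bond order of 2.13 for C2-N8, a bond order of 1.49 for N8-N7 and a bond order of 2.62 for C3-C5. C2-C3 stands at 18% of its change in bond order, and N7-C5 stands at 17% of its change in bond order. On average the two forming bonds stand at 17% of their change in bond order. The blind forecast that the transition state would be early holds: the transition state is early.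

Between the partners, the calculation registers a small flow of electrons: partner A has given up 0.03 e of charge at the transition state, and partner B has taken up 0.03 e of charge at the transition state. On the frontier orbitals of the two separate molecules, the gap from the HOMO of partner B to the LUMO of partner A at B3LYP-D3(BJ)/def2-SVP, 5.4 eV, is smaller than the gap from the HOMO of partner A to the LUMO of partner B at B3LYP-D3(BJ)/def2-SVP, 6.3 eV.

The energy of the saddle point can then be divided between the partners. The electronic distortion energy of partner A at B3LYP-D3(BJ)/def2-SVP in the gas phase, 11.4 kcal/mol, is larger than that of partner B, 6.4 kcal/mol. Against this cost stands an electronic interaction energy of -11.5 kcal/mol between the two distorted partners at the transition state at B3LYP-D3(BJ)/def2-SVP in the gas phase. The 11.4 kcal/mol of electronic energy to distort partner A, the 6.4 kcal/mol of electronic energy to distort partner B and the electronic interaction energy of -11.5 kcal/mol between them add up to the barrier of 6.3 kcal/mol in electronic energy above the separated molecules at B3LYP-D3(BJ)/def2-SVP in the gas phase.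

A continuum medium shifts that quantity. At B3LYP-D3(BJ)/def2-SVP, in electronic energy, the SMD (solvation model based on density) continuum model of toluene in place of the gas phase moves the barrier, counted from the separated molecules, by 0.7 kcal/mol: the two values count as about the same. At B3LYP-D3(BJ)/def2-SVP, in electronic energy, the SMD (solvation model based on density) continuum model of acetonitrile in place of the gas phase raises the barrier, counted from the separated molecules, by 1.7 kcal/mol.

Beyond the saddle point lies a reaction energy that comes to -109.2 kcal/mol in electronic energy between the minima at the two ends of the path at PBE0-D3(BJ)/def2-TZVP//B3LYP-D3(BJ)/def2-SVP in the gas phase. What remains is the height of the saddle point itself, and the calculation arrives at a barrier that comes to 11.0 kcal/mol in electronic energy above the complex of the two partners at PBE0-D3(BJ)/def2-TZVP//B3LYP-D3(BJ)/def2-SVP in the gas phase. The blind forecast of 13.5 kcal/mol for the barrier in electronic energy above the complex of the two partners at PBE0-D3(BJ)/def2-TZVP//B3LYP-D3(BJ)/def2-SVP in the gas phase turned out 2.5 kcal/mol too high. This step's reaction energy is better taken from ωB97M-V/def2-TZVP, which on the same geometries gives -105.6 kcal/mol.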